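`CO[C:1]1=[CH:4][O:3][C:7]1(C)C>>CO[C:1]([CH:4]=[O:3])=[C:7](C)C`

`COC(=O)c1ccc([C:1]2=[CH:4][O:3][C:7]2(C)C)cc1>>COC(=O)c1ccc([C:1]([CH:4]=[O:3])=[C:7](C)C)cc1`

One class holds both reactions shown: taken from left to right as drawn, either one is a four-electron ring opening of a 2H-oxete.

One change separates the two structures, and it is the group on C1: the methoxy member carries a methoxy group there, the 4-(methoxycarbonyl)phenyl member a 4-(methoxycarbonyl)phenyl group. Note for later: the left-hand side of each reaction is a four-membered ring of three carbons and one oxygen, with one carbon-carbon double bond in the ring and two methyl groups on one ring carbon. The right-hand side of each is an open chain, an aldehyde whose carbonyl carbon is attached to a carbon of a carbon-carbon double bond. Reading the labels across the arrow gives one account for both members. O3-C7 breaks, and the ring is gone with it. O3-C4 rises to a double bond, which makes the aldehyde group. C1-C7 rises to a double bond. C4-C1 drops to a single bond. Now the group's position, on either side of the arrow: it stands directly on C1, an atom whose bonds change. In the methoxy member it is attached through its oxygen. In the 4-(methoxycarbonyl)phenyl member it is attached through a carbon of the benzene ring, and the ester group sits further off, at the position across that benzene ring.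

The four numbers rest on the structures optimised in the gas phase; right-hand side less left-hand side, taken between the reactant and the product, each at its lowest located minimum: that is either member's reaction energy; a difference of 1.0 kcal/mol or less is too close to call; above that, the lower reaction energy is the more negative or less positive one; only the medium changes; the reaction energies stay electronic and at B3LYP-D3(BJ)/def2-SVP.

The methoxy member's reaction energy in the gas phase amounts to -26.2 kcal/mol, the 4-(methoxycarbonyl)phenyl member's to -18.2 kcal/mol; the difference comes to 8.0 kcal/mol, and the lower value belongs to the methoxy member.

In a conductor-like polarizable continuum model of toluene the reaction energy of the methoxy member is -26.3 kcal/mol and that of the 4-(methoxycarbonyl)phenyl member -18.2 kcal/mol: the methoxy member is lower in reaction energy by 8.1 kcal/mol.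

Subtracting the methoxy member's reaction energy from the 4-(methoxycarbonyl)phenyl member's gives the energy of a formal exchange: the 4-(methoxycarbonyl)phenyl member's reaction forwards, the methoxy member's backwards.

On going from the gas phase to the conductor-like model of toluene the reaction energy of the methoxy member shifts by -0.1 kcal/mol, the one of the 4-(methoxycarbonyl)phenyl member by 0.0 kcal/mol; that takes the difference from +8.0 kcal/mol to +8.1 kcal/mol: a change of 0.1 kcal/mol.

The count for this class covers 368 pairs built from 264 reactions: a pair's difference changes by a median of 0.3 kcal/mol, against 0.5 kcal/mol for a reaction energy alone, both as sizes; in eight pairs out of ten the change is 0.6 kcal/mol or less; 303 pairs can be ranked in the gas phase, and in the conductor-like model of toluene the ranking is unchanged in 295, reversed in none and lost, as too close, in 8; that count includes this pair.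

In the case of one more pair from this class, estimate the difference in the conductor-like model of toluene by the one in the gas phase; eight times out of ten the two lie within 0.6 kcal/mol; the ranking is kept in 295 of 303 ranked pairs; single reaction energies are shifted more, but less than twice as much: 0.5 kcal/mol against 0.3 kcal/mol in the median; what is measured is the change of medium, not the error of the continuum model.

For this pair the rule is off by 0.1 kcal/mol, a miss within the 0.6 kcal/mol that covers eight pairs in ten; in the gas phase as in the conductor-like model of toluene, the lower reaction energy belongs to the methoxy member.

How often such an estimate holds was counted on some computed cases of the class; for further cases it may hold less often.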